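In `N[CH:8]=[O:4]` the carbonyl carbon C8 carries an amino group, one hydrogen and the doubly bonded oxygen O4. In `C=C(C)[CH:1](C)[NH2:6]` the carbon C1 carries a methyl group, an isopropenyl group, the hydrogen H1 and the amino nitrogen N6, which in turn holds H6 and one further hydrogen. The products are `N[CH2:8][OH:4]` and `[H]/[N:6]=[C:1](\C)C(=C)C`, so two hydrogens pass from the amine to the formamide. H1 leaves C1 and goes to C8: H1-C1 breaks and C8-H1 forms. H6 leaves N6 and goes to O4: H6-N6 breaks and O4-H6 forms. C1-N6 rises to a double bond, giving the imine next to the untouched isopropenyl group, and C8-O4 drops to a single bond, leaving an amino alcohol carbon. At the saddle point the reacting atoms C1, H1, C8, O4, H6 and N6 form a ring of six atoms. The whole step reads `N[CH:8]=[O:4].C=C(C)[CH:1](C)[NH2:6]>>N[CH2:8][OH:4].[H]/[N:6]=[C:1](\C)C(=C)C`. The saddle point and the minima on both sides were optimised at B3LYP-D3(BJ)/def2-SVP in the gas phase, and every other level named below is a single point on those structures. How high is the barrier for moving both hydrogens across, and what does the product side cost? What does each of the other levels give for the same quantities? A convention comes before any energy: what follows is electronic energy at B3LYP-D3(BJ)/def2-SVP in the gas phase wherever nothing else is named, with each barrier counted from the separated molecules. For the climb to the six-membered ring the optimisation level yields a barrier of 36.5 kcal/mol in electronic energy above the separated molecules at B3LYP-D3(BJ)/def2-SVP in the gas phase. The two sides are separated by a reaction energy in electronic energy between the separate, relaxed molecules of the two sides at B3LYP-D3(BJ)/def2-SVP in the gas phase that comes to 19.9 kcal/mol. Next stands the same functional and basis set with the dispersion term left out, where the calculation finds a barrier of 43.2 kcal/mol in electronic energy above the separated molecules at B3LYP/def2-SVP//B3LYP-D3(BJ)/def2-SVP in the gas phase. On the share of that term, at B3LYP-D3(BJ)/def2-SVP, in electronic energy, the D3(BJ) dispersion term lowers the barrier, counted from the separated molecules, by 6.7 kcal/mol. The corresponding balance of the two sides is a reaction energy in electronic energy between the separate, relaxed molecules of the two sides at B3LYP/def2-SVP//B3LYP-D3(BJ)/def2-SVP in the gas phase that comes to 19.4 kcal/mol. The remaining level differs in functional and in basis set, and here the saddle point comes with a barrier of 47.0 kcal/mol in electronic energy above the separated molecules at ωB97M-V/def2-TZVP//B3LYP-D3(BJ)/def2-SVP in the gas phase. The products are reached with a reaction energy in electronic energy between the separate, relaxed molecules of the two sides at ωB97M-V/def2-TZVP//B3LYP-D3(BJ)/def2-SVP in the gas phase that comes to 17.9 kcal/mol. Set against the level of the geometry, going from B3LYP-D3(BJ)/def2-SVP to ωB97M-V/def2-TZVP//B3LYP-D3(BJ)/def2-SVP, in electronic energy in the gas phase, raises the barrier, counted from the separated molecules, by 10.4 kcal/mol.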